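`FC(F)(F)[C:3]#[N+:1][O-:5].COc1ccc(C[C:7]#[CH:9])cc1`

The ring of reacting atoms at the saddle point has five members, C3, N1, O5, C9 and C7, and the two molecules that supply them stand in the reaction as drawn: `FC(F)(F)[C:3]#[N+:1][O-:5].COc1ccc(C[C:7]#[CH:9])cc1>>COc1ccc(C[c:7]2[c:3](C(F)(F)F)[n:1][o:5][cH:9]2)cc1`. As drawn, from left to right, this step is a 1,3-dipolar cycloaddition of a nitrile oxide to an alkyne.

In the nitrile oxide `FC(F)(F)[C:3]#[N+:1][O-:5]`, the reacting chain runs from C3 through N1 to O5. C3 is joined to N1 by a triple bond, and its other substituent is a trifluoromethyl group. N1 bears the formal positive charge and O5 the formal negative charge; O5 has no further neighbour. The alkyne `COc1ccc(C[C:7]#[CH:9])cc1` is terminal: C9 carries one hydrogen and C7 carries a methylene group. This methylene group links the alkyne to a benzene ring, and a methoxy group stands para to the methylene group on that ring.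

Two bonds form, and each joins one end of the nitrile oxide to one end of the alkyne. C3-C7 forms between the carbon bearing the trifluoromethyl group and the alkyne carbon bearing the methylene group. O5-C9 forms between the oxygen and the alkyne carbon bearing the hydrogen. C3-N1 drops to a double bond, and C7-C9 drops to a double bond. The product `COc1ccc(C[c:7]2[cH:9][o:5][n:1][c:3]2C(F)(F)F)cc1` is a neutral isoxazole, a ring of five atoms with N1 and O5 adjacent, a trifluoromethyl group on C3, a para-methoxybenzyl group on C7 and a hydrogen on C9.

Both barriers count from the separated molecules, at B3LYP-D3(BJ)/def2-SVP in the gas phase, with geometries and harmonic frequencies of that level; in this class two molecules meet at the saddle point. Vibrations keep half a quantum each even at absolute zero: the zero-point energy; its change on the way to the saddle point goes into the barrier. This reaction's barrier: 7.2 kcal/mol in electronic energy, 7.9 kcal/mol with zero-point energy; the correction is +0.7 kcal/mol. In the 118 reactions counted for this class the median correction is +0.6 kcal/mol, four in five from +0.3 kcal/mol to +1.0 kcal/mol. What to try on a further reaction of the class: add 0.6 kcal/mol, allow a margin of 0.4 kcal/mol; at least four cases in five stayed inside that. For this reaction the sum is 7.8 kcal/mol, the computed barrier 7.9 kcal/mol: a gap of 0.1 kcal/mol, inside the margin.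

How often such an estimate holds was counted on some computed cases of the class; for further cases it may hold less often.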